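`C[C:5]([CH:4]=[CH2:7])=[CH2:9].O=C1C=C(Br)C(=O)[CH:2]=[CH:8]1`

The ring in which the bonds change has six atoms: C7, C4, C5 and C9 from the diene, C8 and C2 from the dienophile, as drawn in `C[C:5]([CH:4]=[CH2:7])=[CH2:9].O=C1C=C(Br)C(=O)[CH:2]=[CH:8]1>>C[C:5]1=[CH:4][CH2:7][C@H:8]2C(=O)C=C(Br)C(=O)[C@H:2]2[CH2:9]1`. The step drawn here, read from left to right, is a Diels-Alder reaction. Reading the labels, C7-C8 and C9-C2 are the two new bonds. C4-C5 rises to a double bond, and C7-C4, C5-C9 and C8-C2 each drop to a single bond. The methyl group stays on C5. The bromine and both carbonyl groups stay outside the six atoms. The transition state is endo: the rest of the dienophile's ring, the ring that holds C8 and C2, points towards C4 and C5.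

Note for later: this one saddle point carries many numbers called the barrier. How high is it? What happens to the figure when the kind of energy changes, and what happens when the level changes?

Reference point for these notes: the level is ωB97M-V/def2-TZVP//B3LYP-D3(BJ)/def2-SVP in the gas phase and the energies are given in electronic energy, unless something else is named; a barrier is counted from the separated molecules. This step has a barrier of 11.7 kcal/mol in electronic energy above the separated molecules at ωB97M-V/def2-TZVP//B3LYP-D3(BJ)/def2-SVP in the gas phase.

Next, the kinds of energy for that same saddle point. With the zero-point term included, the step shows a barrier of 13.3 kcal/mol in electronic energy with zero-point energy above the separated molecules at ωB97M-V/def2-TZVP//B3LYP-D3(BJ)/def2-SVP in the gas phase. Enthalpy comes next, with a barrier of 12.6 kcal/mol in enthalpy above the separated molecules at ωB97M-V/def2-TZVP//B3LYP-D3(BJ)/def2-SVP in the gas phase. Free energy is the next kind, and the harmonic treatment gives a barrier of 26.8 kcal/mol in free energy (harmonic, 1 atm) above the separated molecules at ωB97M-V/def2-TZVP//B3LYP-D3(BJ)/def2-SVP in the gas phase. The low modes get their own treatment in a barrier of 27.4 kcal/mol in free energy (low modes after Grimme, 1 atm) above the separated molecules at ωB97M-V/def2-TZVP//B3LYP-D3(BJ)/def2-SVP in the gas phase.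

The final choice is the standard state. For a dissolved species, the standard state is the reference concentration at which its free energy is quoted. Going to that standard state, the harmonic treatment gives a barrier of 24.9 kcal/mol in free energy (harmonic, 1 M) above the separated molecules at ωB97M-V/def2-TZVP//B3LYP-D3(BJ)/def2-SVP in the gas phase. The low-mode treatment there gives a barrier of 25.5 kcal/mol in free energy (low modes after Grimme, 1 M) above the separated molecules at ωB97M-V/def2-TZVP//B3LYP-D3(BJ)/def2-SVP in the gas phase.

Back to electronic energy, with the same geometries and other levels: the barrier in electronic energy above the separated molecules in the gas phase, always with the saddle point and the minima on both sides as optimised at B3LYP-D3(BJ)/def2-SVP, comes to 4.5 kcal/mol at B3LYP-D3(BJ)/def2-SVP, 18.0 kcal/mol at B3LYP/6-31G(d), 4.0 kcal/mol at B3LYP-D3(BJ)/6-31G(d), 5.6 kcal/mol at PBE0-D3(BJ)/def2-TZVP and 11.7 kcal/mol at ωB97M-V/def2-TZVP. The reference for the next three shifts is the level of the geometries. To begin with, going from B3LYP-D3(BJ)/def2-SVP to B3LYP/6-31G(d)//B3LYP-D3(BJ)/def2-SVP, in electronic energy in the gas phase, raises the barrier, counted from the separated molecules, by 13.5 kcal/mol. Next, going from B3LYP-D3(BJ)/def2-SVP to B3LYP-D3(BJ)/6-31G(d)//B3LYP-D3(BJ)/def2-SVP, in electronic energy in the gas phase, moves the barrier, counted from the separated molecules, by 0.5 kcal/mol, which counts as about the same. Then, going from B3LYP-D3(BJ)/def2-SVP to PBE0-D3(BJ)/def2-TZVP//B3LYP-D3(BJ)/def2-SVP, in electronic energy in the gas phase, raises the barrier, counted from the separated molecules, by 1.1 kcal/mol.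

Where does the step lead? The step closes with a reaction energy of -41.9 kcal/mol in electronic energy between the minima at the two ends of the path at ωB97M-V/def2-TZVP//B3LYP-D3(BJ)/def2-SVP in the gas phase. It also carries a reaction energy of -37.8 kcal/mol in electronic energy between the minima at the two ends of the path at B3LYP-D3(BJ)/def2-SVP in the gas phase.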